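In `[CH2:8]=[CH:3][C:4](=[CH2:6])Br` the bromine sits on C4, an internal carbon of the diene, and C4 is doubly bonded to the methylene end C6. The other methylene end, C8, is doubly bonded to C3, which bears a hydrogen and stands between C8 and the bromine-bearing carbon. In `C[CH:2]=[O:1]` the carbonyl carbon C2 bears a methyl group and a hydrogen and is doubly bonded to O1. Two bonds form in every path, and they close a six-membered ring. The fork lies in how the carbonyl is turned. On the meta connection, `Br[C:4]([CH:3]=[CH2:8])=[CH2:6].C[CH:2]=[O:1]>>C[C@H:2]1[CH2:6][C:4](Br)=[CH:3][CH2:8][O:1]1`, C6-C2 and C8-O1 form, giving `C[C@H]1CC(Br)=CCO1`. On the para connection, `Br[C:4]([CH:3]=[CH2:8])=[CH2:6].C[CH:2]=[O:1]>>C[C@H:2]1[CH2:8][CH:3]=[C:4](Br)[CH2:6][O:1]1`, C8-C2 and C6-O1 form, giving `C[C@H:2]1[CH2:8][CH:3]=[C:4](Br)[CH2:6][O:1]1`. In both connections C3-C4 rises to a double bond, while C4-C6, C3-C8 and C2-O1 each drop to a single bond. In the meta ring C8 and C3 stand between O1 and C4; in the para ring C6 alone stands there. Each connection comes in an endo and an exo form with the same bond changes, which gives four paths: endo meta, exo meta, exo para and endo para.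

The forecaster reasoned that lone-pair donation from the bromine on C4 would make C6 a stronger nucleophilic end than C8. It reasoned that the electrophilic carbon C2 should therefore bond to C6 and O1 to C8. The forecaster argued that the para connection would pair two electron-rich centres and give a worse polar match. The forecaster judged that this effect should outweigh the choice between endo and exo. The forecaster thought that the methyl group on C2 would gain nothing from an endo position and that exo should lie slightly below endo in each pair. The forecaster expected that the barriers would rise from exo meta through endo meta and exo para to endo para.

The level is ωB97M-V/def2-TZVP//B3LYP-D3(BJ)/def2-SVP in the gas phase and the energies are given in electronic energy, unless something else is named; a barrier is counted from the separated molecules. For the four barriers, the blind forecast that the barriers would rise in the order the exo meta path, the endo meta path, the exo para path and the endo para path does not hold: in rising order of the barrier in electronic energy above the separated molecules at ωB97M-V/def2-TZVP//B3LYP-D3(BJ)/def2-SVP in the gas phase: the endo meta path, 25.5 kcal/mol; the exo meta path, 26.8 kcal/mol, and the endo para path, 27.5 kcal/mol, about the same; the exo para path, 28.8 kcal/mol.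

Each of the four transition states has its reacting atoms in a ring of six atoms. For the meta connection the calculation has C6-C2 at 2.05 Å and C8-O1 at 2.02 Å at the transition state of the endo meta path, alongside C6-C2 at 2.08 Å and C8-O1 at 2.02 Å at the transition state of the exo meta path. For the para connection the optimised structures have C8-C2 at 2.10 Å and C6-O1 at 1.99 Å at the transition state of the exo para path, alongside C8-C2 at 2.06 Å and C6-O1 at 1.99 Å at the transition state of the endo para path. By bond order is meant the Wiberg bond order in the IAO basis, by charge the IAO charge, at B3LYP-D3(BJ)/def2-SVP. The transition state is central in all four paths.

The atoms that receive the carbonyl group can now be compared. The carbon bonding to C2 carries a charge of -0.30 e on C6 at the transition state of the endo meta path, and the carbon bonding to O1 carries a charge of -0.12 e on C8. The carbonyl atoms on that path show a charge of 0.18 e on C2 and a charge of -0.44 e on O1. On the para connection the two roles pass to the opposite ends of the diene, with a charge of -0.29 e on C8 at the transition state of the exo para path and a charge of -0.13 e on C6. The carbonyl atoms there show a charge of 0.17 e on C2 and a charge of -0.43 e on O1.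

Beyond the saddle points lie the two ring products, and in rising order of the reaction energy in electronic energy between the separate, relaxed molecules of the two sides at ωB97M-V/def2-TZVP//B3LYP-D3(BJ)/def2-SVP in the gas phase: the endo meta path, -28.6 kcal/mol, and the exo meta path, -28.5 kcal/mol, and the endo para path, -28.2 kcal/mol, and the exo para path, -28.2 kcal/mol, about the same.

The saddle points also carry a second set of barriers, beginning with a 20.0 kcal/mol barrier in electronic energy above the separated molecules at B3LYP-D3(BJ)/def2-SVP in the gas phase on the endo meta path. Beside it stands a 21.4 kcal/mol barrier in electronic energy above the separated molecules at B3LYP-D3(BJ)/def2-SVP in the gas phase on the exo meta path. The para connection has a 22.0 kcal/mol barrier in electronic energy above the separated molecules at B3LYP-D3(BJ)/def2-SVP in the gas phase on the endo para path. Its exo partner has a 23.5 kcal/mol barrier in electronic energy above the separated molecules at B3LYP-D3(BJ)/def2-SVP in the gas phase on the exo para path.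

Returning to the energies of the opening comparison, the four paths span a range of 3.3 kcal/mol between the lowest and the highest value of the barrier in electronic energy above the separated molecules at ωB97M-V/def2-TZVP//B3LYP-D3(BJ)/def2-SVP in the gas phase in the series. Comparing the two endo paths, the barrier in electronic energy above the separated molecules at ωB97M-V/def2-TZVP//B3LYP-D3(BJ)/def2-SVP in the gas phase of the endo meta path lies 2.0 kcal/mol below that of the endo para path. With connection and shape both switched, the barrier in electronic energy above the separated molecules at ωB97M-V/def2-TZVP//B3LYP-D3(BJ)/def2-SVP in the gas phase of the endo meta path lies 3.3 kcal/mol below that of the exo para path. Within the meta pair, the barrier in electronic energy above the separated molecules at ωB97M-V/def2-TZVP//B3LYP-D3(BJ)/def2-SVP in the gas phase of the exo meta path lies 1.3 kcal/mol above that of the endo meta path. The endo meta path is favoured over the exo meta path, of the paths computed.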